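Bonds to settle in `CC[C:5]#[N+:2][CH-:4]/[CH:8]=[CH:7]/C>>CC[C:5]1=[N:2][CH:4]=[CH:8][C@@H:7]1C`: C5-C7 forms, and no bond breaks outright. As drawn, from left to right, this step is a 1,5-electrocyclisation of a C-vinyl nitrile ylide. The reactant is an open chain with a formal plus on N2 and a formal minus on C4. N2 has a triple bond to C5, which bears an ethyl group, and a single bond to C4. C4 carries one hydrogen and is joined to C8, and C8 is double-bonded to C7, which bears a methyl group and a hydrogen; this alkene is drawn trans. The product is a neutral five-membered ring of four carbons and one nitrogen. The new C5-C7 bond closes that ring. C8-C7 drops to a single bond and C4-C8 rises to a double bond. The carbon-nitrogen triple bond at N2 is a double bond on the product side, and both formal charges are gone. C7 is a stereocentre in the product. The geometries come from B3LYP-D3(BJ)/def2-SVP and stay the same at both levels; by reaction energy is meant the difference between the reactant and the product, each at its lowest located minimum; the energies are electronic, in the gas phase. From B3LYP-D3(BJ)/def2-SVP to ωB97M-V/def2-TZVP this step's reaction energy goes from -38.6 kcal/mol to -48.4 kcal/mol: a shift of -9.8 kcal/mol. Within the class, over 145 counted steps, shifts run from -9.8 kcal/mol to -7.4 kcal/mol in eight cases of ten, with a median of -8.9 kcal/mol; this step is among those counted and lies at the lower end of that span. For a further step of this class, take 8.9 kcal/mol off the value at B3LYP-D3(BJ)/def2-SVP, and the result estimates that step's reaction energy at ωB97M-V/def2-TZVP, with a margin of 1.5 kcal/mol (how far that span reaches from its median); the margin is on the shift between the two levels alone, not on how accurate either level is. Worked on this step, -38.6 kcal/mol less 8.9 kcal/mol makes -47.5 kcal/mol; at ωB97M-V/def2-TZVP the calculation gives -48.4 kcal/mol, 0.9 kcal/mol away, inside the margin; taken over unchanged, the value at B3LYP-D3(BJ)/def2-SVP would lie 9.8 kcal/mol from the one at ωB97M-V/def2-TZVP.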